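In `C[C:1](Cl)=[C:7]=O.C1[CH:6]=[CH:5]1>>C[C@@:1]1(Cl)[C:7](=O)[C@@H:6]2C[C@H:5]12`, a methyl group and a chlorine atom sit on C1 of the left-hand molecule, and its neighbour C7 carries the oxygen. The step drawn here, read from left to right, is a [2+2] cycloaddition of a ketene with an alkene to a cyclobutanone.

The left-hand molecule, `C[C:1](Cl)=[C:7]=O`, is the ketene. C1 is double-bonded to C7, and C7 is in turn double-bonded to oxygen, so C7 bears two double bonds and no other group. C1 has no hydrogen on it: its substituents are the methyl group and the chlorine. The partner, `[CH:5]1=[CH:6]C1`, is cyclopropene, a three-membered carbon ring. Its double bond runs between C5 and C6. Each of these two carbons bears one hydrogen and is joined to the third ring atom, a methylene carbon. As drawn, then, C5 and C6 carry the same groups, and the methylene carbon links them.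

Two bonds form in this step. C1-C5 joins the ketene carbon that holds the methyl group and the chlorine to one end of the alkene. C7-C6 joins the ketene carbon that holds the oxygen to the other end. Two further bonds change their order. C1-C7 drops to a single bond, and C6-C5 drops to a single bond. The double bond from C7 to oxygen stands on both sides of the arrow, and the methylene carbon has no bond that changes.

New in the product is a four-membered ring of C1, C7, C6 and C5, fused to the three-membered ring along C6-C5. C7 is now a ring ketone carbon, and C1 is a ring carbon holding both the methyl group and the chlorine. The product is drawn with a defined configuration at C1, C5 and C6.

Both barriers count from the separated molecules, at B3LYP-D3(BJ)/def2-SVP in the gas phase, with geometries and harmonic frequencies of that level; in this class two molecules meet at the saddle point. Added here is the change in zero-point energy, the energy that a molecule's vibrations keep even at absolute zero. In electronic energy 9.2 kcal/mol, with zero-point energy 10.2 kcal/mol: this reaction's correction comes to +1.0 kcal/mol. In the 86 reactions counted for this class the median correction is +1.4 kcal/mol, four in five from +0.9 kcal/mol to +1.9 kcal/mol. A margin of 0.5 kcal/mol around the electronic barrier plus 1.4 kcal/mol took in at least four in five of these reactions: keep it for a further reaction. This reaction's own sum, 10.6 kcal/mol, misses the computed 10.2 kcal/mol by 0.4 kcal/mol: inside the margin.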